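Start with what sits on the reacting atoms in `Cl[C:7]#[N+:2][O-:5].C=CCOC(=O)[CH:1]=[CH2:9]>>C=CCOC(=O)[C@H:1]1[O:5][N:2]=[C:7](Cl)[CH2:9]1`. On the left, C7 carries a chlorine and a triple bond to N2, and N2 carries O5, so the three atoms make a chain, with a formal plus on N2 and a formal minus on O5. This partner is a nitrile oxide, and the chlorine is its only substituent. The other partner is an acrylate ester. C1 is the alkene carbon that holds the ester carbonyl and one hydrogen, and C9 is the bare methylene end of the same double bond. The ester oxygen carries an allyl group, and the double bond of that group appears unchanged in the product as drawn.

Now read across the arrow. The two ends of the chain, C7 and O5, each gain a partner: C7 is bonded to C9 in the product, and O5 is bonded to C1. So the carbon with the chlorine ends up attached to the methylene carbon, and the carbon with the ester ends up attached to oxygen. Two bonds form in the same step, C7-C9 and O5-C1. C9-C1 drops to a single bond, and C7-N2 is drawn as a triple bond on the left and a double bond on the right. No bond breaks, so every atom of both partners stays in the product. The product holds a ring of five atoms, running C1, O5, N2, C7, C9 and back to C1, with the chlorine still on C7 and the ester still on C1. In the optimised transition state the reacting atoms form a ring of five atoms, and the ester carbonyl is s-cis to the reacting C9-C1 double bond. What remains is the height of this saddle point.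

No structure was relaxed in a solvent: each number there rests on single points at the gas-phase geometries and is set against the gas phase; energies are electronic, at B3LYP-D3(BJ)/def2-SVP, the barrier counted from the complex of the two partners; 0.5 kcal/mol or less counts as about the same. For this step the calculation gives a barrier of 8.4 kcal/mol in the gas phase. C7 meets C9 and O5 meets C1 at this one saddle point. In the conductor-like model acetonitrile lowers the barrier by 0.1 kcal/mol and toluene leaves it unchanged to the tenth of a kcal/mol: both count as about the same as in the gas phase. The allyl double bond stays outside the set of reacting atoms. In SMD acetonitrile lowers the barrier by 0.5 kcal/mol and toluene lowers it by 0.1 kcal/mol: both count as about the same as in the gas phase. The conductor-like model and SMD lie within 0.5 kcal/mol of each other in the barrier, for each solvent. The charges are IAO charges. The labelled atoms are C7, N2 and O5 of the nitrile oxide and C1 and C9 of the acrylate: C7-C9 and O5-C1 form between them, C9-C1 drops to a single bond, and C7-N2 goes from triple to double as drawn. The labelled atoms bear 0.16 e less charge, whatever its sign, at the transition state than at the reactant end of the path. In every 100 steps computed alike whose labelled atoms bear over 0.10 e less charge, signs aside, at the transition state, acetonitrile in the conductor-like model lowers the barrier in 31, raises it in 33 and leaves it about the same in 36: this step belongs to the 36 with about the same barrier; in SMD acetonitrile leaves this step's barrier about the same.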